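I start with what is drawn. One partner is `C/[N:8]=[N:2]/[C-:9]=[NH2+]`. The other is methane, `[CH4:7]`. The product is `C[N:8](/[N:2]=[CH:9]/N)[CH3:7]`.

In the first partner N8 bears a methyl group and is doubly bonded to N2. N2 is singly bonded to C9. C9 carries the formal negative charge and is doubly bonded to a nitrogen with two hydrogens and the formal positive charge. C9 has no hydrogen of its own as drawn. Methane has four bonds to hydrogen, and C7-H7 is one of them.

Now the product. C9 holds the former H7. N8 holds two methyl groups, its old one and C7. N2 is now singly bonded to N8 and doubly bonded to C9, and the outer nitrogen is a plain amino group. The formal charges are gone.

I list the changes. C9-H7 forms. C7-N8 forms. C7-H7 breaks. Methane is split across the chain from C9 over N2 to N8, the hydrogen going to one end and the methyl group to the other.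

My questions are these. How high is the barrier? Where on the path does the transition state lie? At that point, how far has each changing bond come? Is there a stop on the way?

I need conventions to go on. For the bonds, by bond order is meant the Wiberg bond order in the IAO basis, by charge the IAO charge. For the energies, unless something else is named, an energy here is an electronic energy at B3LYP-D3(BJ)/def2-SVP in the gas phase, and a barrier is counted from the complex of the two partners.

I walk from the reactant end. At my first stop I look at three things: the distance from H7 to C9, the distance from C7 to N8, and the state of the methane bond. In the calculation, at 24% of the stretch of the path in which the bonds change the electronic energy at B3LYP-D3(BJ)/def2-SVP in the gas phase is 23.6 kcal/mol above the complex of the two partners, with C9-H7 at 1.66 Å (bond order 0.14), C7-N8 at 2.45 Å (0.09), C7-H7 at 1.12 Å (0.83).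

Next I look for the top. The transition state lies at 41% of the stretch of the path in which the bonds change. I want the same three bonds there, with the energy. The computed path says that at 41% of the stretch of the path in which the bonds change the electronic energy at B3LYP-D3(BJ)/def2-SVP in the gas phase is 37.1 kcal/mol above the complex of the two partners, with C9-H7 at 1.25 Å (bond order 0.60), C7-N8 at 2.37 Å (0.39), C7-H7 at 1.54 Å (0.35).

That is the height I asked about. The calculation gives a barrier in electronic energy above the complex of the two partners at B3LYP-D3(BJ)/def2-SVP in the gas phase that comes to 37.1 kcal/mol. On the same geometries the second level yields a barrier in electronic energy above the complex of the two partners at ωB97M-V/def2-TZVP//B3LYP-D3(BJ)/def2-SVP in the gas phase that comes to 40.9 kcal/mol.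

How does the position of the top rate overall? Judged by how far the bond changes have come, the transition state is central.

Now the comparison of the bonds at the top. I take the two new bonds: at the transition state, C9-H7 is further along than C7-N8. Then I set the methane bond against the bond to nitrogen: at the transition state, C7-N8 is less advanced than C7-H7.

Where does each bond pass its midpoint? For the hydrogen's new bond, C9-H7 reaches half of its change at 37% of the stretch of the path in which the bonds change. For its old bond, C7-H7 reaches half of its change at 37% of that stretch. For the methyl group's new bond, C7-N8 reaches half of its change at 47% of that stretch.

Is there a stop on the way? As for the shape, the path runs in one stage.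

One more stop, on the product side. H7 has changed partners by the drawing, and what I want to see is where C7 stands relative to N8 and to H7. There, at 73% of the stretch of the path in which the bonds change the electronic energy at B3LYP-D3(BJ)/def2-SVP in the gas phase is 22.8 kcal/mol above the complex of the two partners, with C9-H7 at 1.09 Å (bond order 0.88), C7-N8 at 2.10 Å (0.74), C7-H7 at 2.02 Å (0.05).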